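`C=[C:3]1[CH-:4][C@@H:1](C)[N@H+:9]1C`

The question is by how much the barrier of this ring opening differs between two kinds of calculation on one set of geometries, and what that says for a next step of its class. A methyl group sits on C1, another on N9, and a methylene group on C3, the ring atom next to both C4 and N9, in the step `C=[C:3]1[CH-:4][C@@H:1](C)[N@H+:9]1C>>C=[C:3](/[CH:4]=[CH:1]\C)[NH:9]C`. This step is classed by the bonds that change in it: a carbon-nitrogen bond breaks and a carbon-carbon single bond becomes a double bond; the other members are steps that start from one molecule, taken from a public data set and computed anew, that share this pattern. Of a structure only the changing bonds, and which of them have an atom in common, decide on membership; 10 non-hydrogen atoms is the largest member's size. The reactant is a four-membered ring of three carbons and one nitrogen, with a double bond from the ring to its methylene group. N9 carries one hydrogen and the formal positive charge. C4, between C3 and C1, carries one hydrogen and the formal negative charge, which leaves the molecule neutral overall. C1 carries one hydrogen as well and is a stereocentre, as N9 is. In the step, N9-C1 breaks and the ring opens there, and C4-C1 rises to a double bond. The product is an open-chain diene: the new double bond, drawn cis, has C3 on C4 and the methyl group on C1, and N9 is now an uncharged amine nitrogen on C3. Both barriers are electronic energies in the gas phase, counted from the minimum at the reactant end of the path, on geometries from B3LYP-D3(BJ)/def2-SVP. The barrier of this step: 10.2 kcal/mol at B3LYP-D3(BJ)/def2-SVP; 12.4 kcal/mol at ωB97M-V/def2-TZVP; the move, +2.2 kcal/mol. For that change the class's median is +2.2 kcal/mol over 87 steps computed alike; eight of ten lie between +0.6 kcal/mol and +4.3 kcal/mol; this step lies inside that span. For a next step of this class computed alike, add the class's median to its barrier at B3LYP-D3(BJ)/def2-SVP and allow 2.1 kcal/mol either way for the barrier at ωB97M-V/def2-TZVP: of the steps counted, eight of ten or more bear that out. Two distances for this step: 2.2 kcal/mol between its barriers at B3LYP-D3(BJ)/def2-SVP and at ωB97M-V/def2-TZVP as they stand, 0.0 kcal/mol once the median is added (12.4 kcal/mol): the latter is within the allowance. This step is itself among the 87 steps counted.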